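`C1C[N+:5]([O-:4])=[CH:8]C1.C[C:7](CO)=[CH2:2]>>C[C@:7]1(CO)[O:4][N:5]2CCC[C@@H:8]2[CH2:2]1`

`C1C[N+:5]([O-:4])=[CH:8]C1.CO[C:7](C)=[CH2:2]>>CO[C@@:7]1(C)[O:4][N:5]2CCC[C@@H:8]2[CH2:2]1`

The pair shown is made of two reactions of a single class: each time, from left to right as drawn, a 1,3-dipolar cycloaddition of a nitrone to an alkene.

Same in both reactions: the left-hand side holds the nitrone, a five-membered ring in which N5 carries O4 and a double bond to C8, with a formal positive charge on N5 and a formal negative charge on O4. Next to it stands an alkene whose methylene end C2 is double-bonded to C7, and C7 bears a methyl group. The right-hand side is one molecule, two rings sharing N5 and C8: the original ring plus a new five-membered ring of O4, N5, C8, C2 and C7. Two bonds form, C8-C2 and O4-C7, for both members. C8-N5 drops to a single bond, C2-C7 drops to a single bond, and the formal charges are gone. The one group that changes is the second substituent on C7. In the hydroxymethyl member it is hydroxymethyl, attached through its carbon, with its oxygen one atom away from C7. In the methoxy member it is methoxy, attached through its oxygen, and that oxygen stands on C7 itself. On each side of both reactions the group sits on C7, an atom whose bonds change; on the right-hand side C7 is also bonded to O4.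

At neither level is a structure relaxed again: reactants and products stand as optimised at B3LYP-D3(BJ)/def2-SVP; a reaction energy is, for both members, the difference between the separate, relaxed molecules of the two sides, left-hand side subtracted from right-hand side; two reaction energies within 1.0 kcal/mol of each other are too close to call; otherwise the more negative one is named as the lower; neither the kind of energy nor the medium changes: each number is an electronic reaction energy in the gas phase.

At B3LYP-D3(BJ)/def2-SVP, -35.9 kcal/mol is computed as the reaction energy of the hydroxymethyl member, -31.2 kcal/mol as that of the methoxy member; the difference comes to 4.7 kcal/mol, and the lower value belongs to the hydroxymethyl member.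

For the reaction energy at B3LYP-D3(BJ)/def2-TZVP the calculation returns -27.2 kcal/mol for the hydroxymethyl member and -23.5 kcal/mol for the methoxy member: the hydroxymethyl member is lower in reaction energy by 3.7 kcal/mol.

Subtracting the hydroxymethyl member's reaction energy from the methoxy member's gives the energy of a formal exchange: the methoxy member's reaction forwards, the hydroxymethyl member's backwards.

The shifts from B3LYP-D3(BJ)/def2-SVP to B3LYP-D3(BJ)/def2-TZVP are +8.7 kcal/mol (the hydroxymethyl member) and +7.7 kcal/mol (the methoxy member); that takes the difference from +4.7 kcal/mol to +3.7 kcal/mol: a change of 1.0 kcal/mol.

From 654 reactions of this class 542 pairs were formed and counted: the median sizes are 7.4 kcal/mol for the shift of a reaction energy and 0.6 kcal/mol for the change of a difference; in eight pairs out of ten the change stays at 1.2 kcal/mol or less; 389 pairs can be ranked at B3LYP-D3(BJ)/def2-SVP, and at B3LYP-D3(BJ)/def2-TZVP the ranking is unchanged in 358, reversed in none and lost, as too close, in 31; this pair is one of the pairs counted for the class.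

In the case of one more pair from this class, the difference at B3LYP-D3(BJ)/def2-SVP serves as the estimate at B3LYP-D3(BJ)/def2-TZVP, to within 1.2 kcal/mol eight times out of ten; the lower member stays the lower in 358 of 389 pairs that can be ranked; a difference changes by 0.6 kcal/mol in the median, a reaction energy on its own shifts by 7.4 kcal/mol: at least twice as much; the counts compare one setting with the other and give no verdict on either level.

This pair's own difference changes by 1.0 kcal/mol between the two settings, within the rule's 1.2 kcal/mol; at B3LYP-D3(BJ)/def2-SVP as at B3LYP-D3(BJ)/def2-TZVP, the lower reaction energy belongs to the hydroxymethyl member.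

How often such an estimate holds was counted on some computed cases of the class; for further cases it may hold less often.

B3LYP-D3(BJ)/def2-TZVP puts the reaction energies too high: on the same geometries ωB97M-V/def2-TZVP gives -39.2 kcal/mol for the hydroxymethyl member and -36.1 kcal/mol for the methoxy member.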